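The 4-(trifluoromethyl)phenyl member: `O=[C:4]1[CH2:2][CH:8]=[CH:9][C@H:3](c2ccc(C(F)(F)F)cc2)[O:5]1>>O=[C:4]=[O:5].FC(F)(F)c1ccc(/[CH:3]=[CH:9]\[CH:8]=[CH2:2])cc1`

The 4-pyridyl member: `O=[C:4]1[CH2:2][CH:8]=[CH:9][C@@H:3](c2ccncc2)[O:5]1>>O=[C:4]=[O:5].c1cc(/[CH:3]=[CH:9]\[CH:8]=[CH2:2])ccn1`

Each of the two reactions drawn here, read from left to right, is a retro-hetero-Diels-Alder loss of carbon dioxide from a 3,6-dihydro-2-pyranone to a diene.

The single change between the two structures is the group on C3: the 4-(trifluoromethyl)phenyl member carries a benzene ring with a trifluoromethyl group opposite the point of attachment, and the 4-pyridyl member carries a pyridine ring joined through the carbon opposite its nitrogen. Each reactant is a six-membered lactone. Its ring runs from the carbonyl carbon C4 through the methylene carbon C2 to the alkene carbons C8 and C9, then on to C3 and the ring oxygen O5, which closes onto C4. C3 is a saturated carbon bearing one hydrogen and the varied group, and so the varied group sits directly on a reacting atom. The bond changes are the same in both members. Two bonds break, C2-C4 and C3-O5, and the ring opens at both. The fragment holding C4, O5 and the carbonyl oxygen leaves as carbon dioxide, and O5-C4 rises to a double bond. In the remaining chain of four carbons, C2-C8 rises to a double bond, C9-C3 rises to a double bond, and C8-C9 drops to a single bond. The products of each member are carbon dioxide and a diene whose terminal carbon C3 bears the varied ring and whose other terminal carbon C2 is a methylene group.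

The geometries come from B3LYP-D3(BJ)/def2-SVP for both levels; both members' barriers are counted from the reactant at its lowest located minimum; all barriers here are electronic energies in the gas phase; no lower barrier is named where the two lie within 1.0 kcal/mol.

The 4-(trifluoromethyl)phenyl member comes to a barrier of 38.0 kcal/mol at B3LYP-D3(BJ)/def2-SVP, the 4-pyridyl member to one of 38.9 kcal/mol: the two lie 0.9 kcal/mol apart, too close to call.

The barriers at B3LYP-D3(BJ)/def2-TZVP are 35.0 kcal/mol for the 4-(trifluoromethyl)phenyl member and 36.2 kcal/mol for the 4-pyridyl member, a gap of 1.2 kcal/mol with the 4-(trifluoromethyl)phenyl member as the lower.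

Set against B3LYP-D3(BJ)/def2-SVP, B3LYP-D3(BJ)/def2-TZVP moves the 4-(trifluoromethyl)phenyl member's barrier by -3.0 kcal/mol and the 4-pyridyl member's by -2.7 kcal/mol; the gap between the two, counted as the 4-pyridyl member's barrier less the 4-(trifluoromethyl)phenyl member's, changes from +0.9 kcal/mol to +1.2 kcal/mol, by 0.3 kcal/mol.

Among 387 counted pairs that 306 reactions of the class form, a barrier's move has a median size of 3.0 kcal/mol, a gap's move one of 0.4 kcal/mol, and eight of ten gaps move by no more than 0.8 kcal/mol; where the gap is called at B3LYP-D3(BJ)/def2-SVP, in 267 pairs, the order holds at B3LYP-D3(BJ)/def2-TZVP in 244, turns in none and is too close to call in 23; the count holds this pair too.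

For a further pair of this class, the estimate of the gap at B3LYP-D3(BJ)/def2-TZVP is the gap at B3LYP-D3(BJ)/def2-SVP, to within 0.8 kcal/mol in eight cases of ten; against a gap's 0.4 kcal/mol, a barrier's own median move is 3.0 kcal/mol: twice as much or more; the 0.8 kcal/mol comes from the spread of the gaps' moves and holds nothing of the error of either level.

Here the gap moves by 0.3 kcal/mol and so lies within the 0.8 kcal/mol that eight of ten keep; too close to call at B3LYP-D3(BJ)/def2-SVP, the pair's order is called at B3LYP-D3(BJ)/def2-TZVP: the 4-(trifluoromethyl)phenyl member has the lower barrier.

How often such an estimate holds was counted on some computed cases of the class; for further cases it may hold less often.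

With the geometries unchanged, a better level, ωB97M-V/def2-TZVP, gives barriers of 45.9 kcal/mol for the 4-(trifluoromethyl)phenyl member and 46.7 kcal/mol for the 4-pyridyl member.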